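Look first at what sits around the reacting atoms. The ring partner `CN1N[CH2:2][C:3]1=O` is a four-membered ring. In it C3 is the carbonyl carbon, bonded to the nitrogen that bears a methyl group, and C2 is a methylene carbon bonded to the other nitrogen, the one that bears a hydrogen. The second partner is propene, `C[CH:9]=[CH2:7]`. Its C7 is the terminal methylene carbon, and C9 bears the methyl group.

Which bonds have to change? Compare the reactants with the product `CN1N[CH2:2][CH:9](C)[CH2:7][C:3]1=O`. C9-C2 forms, C7-C3 forms, and C2-C3 breaks. C9-C7 drops to a single bond. The two alkene carbons are thus set between C2 and C3, so the four-membered ring becomes a six-membered one. The four reacting atoms make a ring of four at the saddle point.

What would you expect from the structures alone? A forecaster who saw no number reasoned that adding a single bond across a double bond in one step is electronically disfavoured in its symmetric form. It expected the ring bond to be largely broken while the new bonds had little substance. The forecaster argued that both ends of the weakened bond would be supported by their neighbouring nitrogen atoms. It also expected the terminal alkene carbon to engage the carbonyl carbon, with the methyl-bearing carbon expected to close on the methylene carbon late. The forecaster therefore pictured a stretched ring bond and a long contact at the methyl-bearing end. The forecaster thought the opening of the small ring would ease the cost, but it expected the breaking of a carbon-carbon bond to keep the barrier large, mistakenly calling that bond unactivated when it is a strained bond to a carbonyl carbon.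

Now the geometry. The calculation gives 2.41 Å for C9-C2 and 1.69 Å for C7-C3 and 1.83 Å for C2-C3 at the transition state. On the contact at the methyl-bearing carbon: the forecast of 2.60 Å for C9-C2 was 0.19 Å too long. On the ring bond: the forecast of 2.20 Å for C2-C3 was 0.37 Å too long.

How far has each bond come? You need a definition here: charges are IAO charges and bond orders are Wiberg bond orders in the IAO basis, at B3LYP-D3(BJ)/def2-SVP on the data set's geometries. On the two new bonds: C7-C3 has made 69% of its change in bond order at the transition state, and C9-C2 has made 18% of its change in bond order. For the ring bond the calculation finds that C2-C3 has made 36% of its change in bond order. Set the two bonds at the carbonyl carbon side by side: C7-C3 is further along than C2-C3 at the transition state. For this pair, the guess that the ring bond would be largely broken while the new bonds had little substance did not hold. On the ring bond and the contact at C9: the blind forecast that C2-C3 would be further along than C9-C2 at the transition state has the numbers leaning in its favour: they put C2-C3 ahead, though not by enough on every measure for a firm call. Averaged over the bonds, the three forming and breaking bonds have made 41% of their change in bond order on average at the transition state, and the saddle point is central. The calculation also gives a synchronicity of 0.66 at the transition state.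

Where does the charge sit among the four atoms? The calculation puts a charge of 0.39 e on C3 at the transition state and a charge of -0.30 e on C7. At the other corner of the four-atom ring it puts a charge of -0.24 e on C2 and a charge of 0.06 e on C9.

Only now do you ask about energy, and that needs a convention: what follows is electronic energy at B3LYP-D3/TZVP in the gas phase wherever nothing else is named, with each barrier counted from the separate reactants, each as the data set optimised it on its own. The RGD1 data set reports no path followed from this saddle point at a DFT level; it assigned the saddle point to this reaction with a trained classifier; the energies, at B3LYP-D3/TZVP, are the set's own, and the bond orders and charges are ours, at B3LYP-D3(BJ)/def2-SVP on the set's geometries. How high is the climb? The calculation gives a barrier of 72.8 kcal/mol in electronic energy at B3LYP-D3/TZVP in the gas phase (above the separate reactants, each as the data set optimised it on its own). On the height: the blind forecast of 45.0 kcal/mol for the barrier in electronic energy at B3LYP-D3/TZVP in the gas phase (above the separate reactants, each as the data set optimised it on its own) was 27.8 kcal/mol too low. How do the two sides compare? The calculation gives a reaction energy in electronic energy at B3LYP-D3/TZVP in the gas phase (between the molecules of the two sides, each as the data set optimised it on its own) that comes to -42.3 kcal/mol. For the way back, the calculation gives a reverse barrier of 115.1 kcal/mol in electronic energy at B3LYP-D3/TZVP in the gas phase (above the product as the data set optimised it on its own).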